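Look at the groups around the reacting atoms in the step as drawn: `c1ccc([C:2]#[N+:9][N-:4][CH:7]=[CH2:1])cc1>>c1ccc([C:2]2=[N:9][N:4]=[CH:7][CH2:1]2)cc1`. C2 carries a phenyl ring. C7 carries one hydrogen, and C1, at the end of the vinyl group, is a methylene end with two hydrogens. The step drawn here, read from left to right, is a 1,5-electrocyclisation of an N-vinyl nitrile imine.

What does the open chain on the left consist of? Start at the phenyl ring and read along it. C2 is triply bonded to N9, and N9 bears the formal positive charge. N4 comes next and bears the formal negative charge. N4 is singly bonded to C7, and C7 is doubly bonded to C1. Neither nitrogen carries a hydrogen or any other group. You are looking at a chain of five heavy atoms, with the phenyl-bearing carbon at one end and the methylene carbon at the other.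

Which bond is new? C2-C1 forms, and it joins the two ends of that chain. What happens to the bonds already present? C2-N9, drawn triple on the left, drops to a double bond. N4-C7 rises to a double bond. C7-C1 drops to a single bond. The N4-N9 link is drawn single on both sides.

And what do you get? The product is a five-membered ring of three carbons and two nitrogens, drawn with no formal charges. C1 now sits in that ring as a methylene group between C2 and C7, and C2 bears the phenyl ring.

In this class one molecule passes through the saddle point; level, geometries and harmonic frequencies: B3LYP-D3(BJ)/def2-SVP, gas phase; both barriers count from the reactant at its lowest located minimum. Added here is the change in zero-point energy, the energy that a molecule's vibrations keep even at absolute zero. This reaction's barrier: 17.6 kcal/mol in electronic energy, 17.0 kcal/mol with zero-point energy; the correction is -0.6 kcal/mol. In the 99 reactions counted for this class the median correction is -0.7 kcal/mol, four in five from -0.8 kcal/mol to -0.5 kcal/mol. What to try on a further reaction of the class: take off 0.7 kcal/mol, allow a margin of 0.2 kcal/mol; at least four cases in five stayed inside that. Here: 17.6 kcal/mol less 0.7 kcal/mol leaves 16.9 kcal/mol, against 17.0 kcal/mol computed: 0.1 kcal/mol apart, inside the margin.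

How often such an estimate holds was counted on some computed cases of the class; for further cases it may hold less often.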